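In `C[C@H](CC#N)[c:5]1[n:9][s:8][c:2](=O)[o:6]1` a five-membered ring runs through C5, N9, S8, C2 and O6 and closes back on C5. C5 is the only ring atom with a carbon side chain: it is attached to a stereocentre that carries one hydrogen, a methyl group and a cyanomethyl group. C2 lies between S8 and O6 and bears the exocyclic carbonyl oxygen. N9 and S8 are bonded to each other and carry no substituent, so the ring consists of a carbon, nitrogen and sulfur chain closed by the carbonyl carbon and the ring oxygen.

The step under study is `C[C@H](CC#N)[c:5]1[n:9][s:8][c:2](=O)[o:6]1>>C[C@H](CC#N)[C:5]#[N+:9][S-:8].O=[C:2]=[O:6]`. Its right-hand side holds two species: the nitrile sulfide `C[C@@H]([C:5]#[N+:9][S-:8])CC#N` and carbon dioxide, `O=[C:2]=[O:6]`. Following the atoms across the arrow gives the list of changes. Carbon dioxide takes C2, O6 and the exocyclic oxygen, and the chain of C5, N9 and S8 stays behind with the side chain on C5. Two ring bonds must break for these fragments to separate: C5-O6 and S8-C2. No new bond forms between atoms that were apart in the ring. The other changes are changes of order at bonds already present: C2-O6 rises to a double bond, and C5-N9 rises to a triple bond. S8 ends as a terminal atom with a formal negative charge, N9 bears a formal positive charge, and the species as a whole stays neutral. The stereocentre and the cyano group appear on both sides of the arrow with their bonds as drawn in the reactant.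

How high is the saddle point between the ring and the two fragments?

Each number in a solvent rests on single points at the gas-phase geometries, in electronic energy at B3LYP-D3(BJ)/def2-SVP, and is set against the gas phase; the barrier is counted from the minimum at the reactant end of the path; up to 0.5 kcal/mol counts as about the same. The calculation gives a barrier of 33.3 kcal/mol in the gas phase for this ring cleavage. With the conductor-like model, acetonitrile lowers the barrier by 1.8 kcal/mol; toluene lowers it by 0.9 kcal/mol. With SMD, acetonitrile lowers the barrier by 2.4 kcal/mol; toluene lowers it by 1.2 kcal/mol. Between the conductor-like model and SMD the barrier differs most for acetonitrile: by 0.6 kcal/mol, SMD's being the lower. By charge is meant the IAO charge. The labelled atoms are the five ring atoms C5, N9, S8, C2 and O6 of the drawn reactant, and at them C5-O6 and S8-C2 break while C2-O6 rises to a double bond and C5-N9 rises to a triple bond. The labelled atoms bear 0.19 e less charge, whatever its sign, at the transition state than at the reactant end of the path. Of every 100 steps computed alike whose labelled atoms bear over 0.10 e less charge, signs aside, at the transition state, acetonitrile in the conductor-like model lowers the barrier in 31, leaves it about the same in 35 and raises it in 34: this step is one of the 31 with the lower barrier; in SMD acetonitrile lowers this step's barrier.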